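A: Start from the drawing, `O=[N+]([O-])[C:6](=[CH2:3])/[CH:2]=[CH:4]\[CH3:9]`. C6 carries the nitro group and the methylene end C3. C2 and C4 are the inner carbons of the chain, and C4 carries the methyl carbon C9 with H9.
B: And on the other side?
A: `O=[N+]([O-])/[C:6]([CH3:3])=[CH:2]/[CH:4]=[CH2:9]`. H9-C9 breaks and H9-C3 forms. C9-C4 and C2-C6 rise to double bonds, while C4-C2 and C6-C3 drop to single bonds.
B: What would one expect for the climb?
A: The forecaster pictured a single cyclic transition state without any intermediate. It reasoned that a carbon-hydrogen bond would have to stretch considerably before the new one forms, so the shift should be intrinsically slow. The forecaster thought the nitro group would take no direct part in the bond changes. It expected the group to stabilise negative charge on the carbon framework, so the barrier should come out slightly below that of an unsubstituted pentadiene.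
B: And the energy of reaction?
A: The forecaster argued that the product should profit from an alkyl group on the carbon bearing the nitro group. It also expected relief from losing the cis placement of the methyl group, so the product should be somewhat more stable.
B: Fix the convention before any value.
A: Throughout, the level is ωB97M-V/def2-TZVP//B3LYP-D3(BJ)/def2-SVP in the gas phase and the energies are given in electronic energy, unless something else is named; a barrier is counted from the reactant at its lowest located minimum. The saddle point stands at a barrier of 35.8 kcal/mol in electronic energy above the reactant at its lowest located minimum at ωB97M-V/def2-TZVP//B3LYP-D3(BJ)/def2-SVP in the gas phase.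
B: The verdict on that?
A: The blind forecast of 34.0 kcal/mol for the barrier in electronic energy above the reactant at its lowest located minimum at ωB97M-V/def2-TZVP//B3LYP-D3(BJ)/def2-SVP in the gas phase was 1.8 kcal/mol too low, which counts as a hit. For the two sides of the step, the blind forecast of -3.0 kcal/mol for the reaction energy in electronic energy between the separate, relaxed molecules of the two sides at ωB97M-V/def2-TZVP//B3LYP-D3(BJ)/def2-SVP in the gas phase was 1.7 kcal/mol too high, which counts as a hit.
B: Now walk through the kinds of energy.
A: With vibrations at their zero point one has a barrier of 33.2 kcal/mol in electronic energy with zero-point energy above the reactant at its lowest located minimum at ωB97M-V/def2-TZVP//B3LYP-D3(BJ)/def2-SVP in the gas phase. Thermal terms lead to a barrier of 32.5 kcal/mol in enthalpy above the reactant at its lowest located minimum at ωB97M-V/def2-TZVP//B3LYP-D3(BJ)/def2-SVP in the gas phase. Next comes a barrier of 34.6 kcal/mol in free energy (harmonic, 1 atm) above the reactant at its lowest located minimum at ωB97M-V/def2-TZVP//B3LYP-D3(BJ)/def2-SVP in the gas phase.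
B: And the soft vibrations?
A: Their other treatment yields a barrier of 34.1 kcal/mol in free energy (low modes after Grimme, 1 atm) above the reactant at its lowest located minimum at ωB97M-V/def2-TZVP//B3LYP-D3(BJ)/def2-SVP in the gas phase.
B: The standard state?
A: For a dissolved species the free energy refers to a fixed molar concentration in place of a fixed gas pressure. On that footing the calculation has a barrier of 34.1 kcal/mol in free energy (low modes after Grimme, 1 M) above the reactant at its lowest located minimum at ωB97M-V/def2-TZVP//B3LYP-D3(BJ)/def2-SVP in the gas phase.
B: Same geometries, other levels?
A: Side by side, the barrier in electronic energy above the reactant at its lowest located minimum in the gas phase, always with the saddle point and the minima on both sides as optimised at B3LYP-D3(BJ)/def2-SVP, comes to 31.4 kcal/mol at B3LYP-D3(BJ)/def2-SVP, 34.9 kcal/mol at ωB97X-D/6-311+G(d,p), 34.0 kcal/mol at ωB97X-D/def2-SVP, 35.1 kcal/mol at ωB97X-D/def2-TZVP and 35.8 kcal/mol at ωB97M-V/def2-TZVP.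
B: Solvent models?
A: For the polar one, going from the gas phase to the SMD (solvation model based on density) continuum model of acetonitrile at B3LYP-D3(BJ)/def2-SVP, in electronic energy, moves the barrier, counted from the reactant at its lowest located minimum, by 0.8 kcal/mol, which counts as about the same. For the other, going from the gas phase to the SMD (solvation model based on density) continuum model of toluene at B3LYP-D3(BJ)/def2-SVP, in electronic energy, moves the barrier, counted from the reactant at its lowest located minimum, by 0.4 kcal/mol, which counts as about the same.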